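The bonds at issue change in this step: `[Au+:2]<-1(<-[P:5](C(C)(C)C)(C)C(C)(C)C)<-[C:3](#[C:1]1C)c1cc(ccc1[NH2:4])S(N[C@H](c1ccccc1)C)(=O)=O>>[Au:2](<-[P:5](C(C)(C)C)(C(C)(C)C)C)[C:3]1c2cc(S(=O)(N[C@@H](C)c3ccccc3)=O)ccc2[NH2+:4][C:1]=1C`. As drawn, C1-N4 forms, and Au2-C1 breaks. The step is the attack of an ortho heteroatom on an aryl alkyne bound to gold. The aryl ring carries the alkyne at C3 and the amino nitrogen N4 on the neighbouring ring carbon, while C1 carries a methyl group. Para to N4 sits a sulfonamide, whose nitrogen bears a chiral phenylethyl group. The ligands on Au2 at the start include di-tert-butylmethylphosphine. That ligand is bonded to the metal through P5, and the alkyne of C1 and C3 completes the set, held side-on. Both geometries and energies were produced by OrbMol v2, which is a neural network potential. The complex carries a single positive charge in all, and no counterion was included. In the end form, the new ring holds N4, C1, C3 and the two aryl carbons between them, with Au2 bonded to C3 and P5.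

The forecaster was given the structures, the type of step, the method and a remark on the start, and no number. The forecaster misread the metal, which starts bound side-on to both alkyne carbons, as already slipped along the alkyne toward C3, the carbon bearing the aryl ring, and took the phosphine to lie too far from the closing site to add much steric cost, though its strong donation was thought to temper the metal's electrophilicity. The forecaster judged N4 a weak nucleophile, its lone pair conjugated with the ring and further drained by the sulfonyl group para to it. The closure was judged endo, with N4 reaching C1 across the ring while the alkyne bent, at some cost in strain. The methyl on C1 was counted a small steric penalty that nonetheless helped carry positive charge, and the forecaster settled on a moderate barrier. It credited the vinyl gold product with a strong bond between Au2 and C3, but reasoned that the charge stayed localised on an ammonium nitrogen with nothing nearby to relieve it and, mistakenly, that pyrrole-type aromaticity was lost (the start has none to lose, and the new ring merely fails to gain it), and it expected the step to be only slightly downhill. It reasoned that the weak nucleophile pointed to a fairly late saddle point, reached as the metal slid onto C3.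

The geometry comes first. C1-N4 goes from 2.30 Å at the top to 1.52 Å at the finish. The guess of 2.05 Å for C1-N4 in the transition state proved 0.25 Å too short. Au2-C1 goes from 2.30 Å through 2.83 Å at the top to 3.09 Å. For Au2-C1 at the saddle the guess came to 2.75 Å, 0.08 Å too short. Au2-C3 moves from 2.31 Å at the outset to 2.11 Å at the top and to 2.07 Å at the finish. C3-C1 passes from 1.22 Å at the outset to 1.26 Å at the top and to 1.33 Å at the finish. At the outset the angle Au2-C3-C1 is 74°, at the top 112°, at the finish 129°. The angle P5-Au2-C3 is 170° at the top and 176° at the finish. OrbMol v2 imitates ωB97M-V/def2-TZVPD, and a small network taught at this level on similar steps corrected the electronic energies. Au2-P5 runs from 2.30 Å through 2.31 Å at the top to 2.32 Å. The measure is gas-phase electronic energy, from the starting form, unless said otherwise. The step takes a climb of 17.6 kcal/mol in electronic energy to the saddle point. A single initial conformer stands behind the barrier. On the barrier in electronic energy the forecaster named 15.0 kcal/mol, which is 2.6 kcal/mol too low. The same top stands at a barrier of 17.4 kcal/mol in free energy (298 K, one atmosphere, Grimme's treatment of low modes). The correction enters the electronic energy only, and the thermal terms are the potential's own. The second minimum sits 2.2 kcal/mol below the first in electronic energy. From there the step faces a return barrier of 19.8 kcal/mol in electronic energy. Zero-point energy is left out of the electronic energies. In free energy at 298 K the end lies at 1.7 kcal/mol against the start. The guess for the end minus the start in electronic energy, -4.0 kcal/mol, was 1.8 kcal/mol too low.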